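`Cl[C:3]([CH:9]=[CH2:1])=[CH2:2].O=C1N(C2CC2)C(=O)[CH:5]=[CH:4]1`

Two bonds have to be made: C1-C4 forms and C2-C5 forms. Nothing has to break outright. I check that against the structures. The diene is `Cl[C:3]([CH:9]=[CH2:1])=[CH2:2]`, with chlorine on C3. Its partner is `O=C1N(C2CC2)C(=O)[CH:5]=[CH:4]1`, a five-membered imide ring with a cyclopropyl group on nitrogen. The methylene ends C1 and C2 meet the ring carbons C4 and C5.

Now the other bonds. C1-C9 drops to a single bond. C3-C2 drops to a single bond. C4-C5 drops to a single bond. C9-C3 rises to a double bond. That leaves `O=C1N(C2CC2)C(=O)[C@H:5]2[CH2:2][C:3](Cl)=[CH:9][CH2:1][C@@H:4]12`, a new cyclohexene fused to the imide, with chlorine still on C3. Good, the bookkeeping closes.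

At the saddle point the reacting atoms form a ring of six atoms, and the approach is endo. The saddle point and the minima on both sides were optimised at B3LYP-D3(BJ)/def2-SVP. Every other level is a single point on those geometries.

What is open? How high is the barrier at the geometry's own level? What does each other level give for it? By how much does each differ from the home value, and which way?

I fix the convention before any energy: unless something else is named, an energy here is an electronic energy at B3LYP-D3(BJ)/def2-SVP in the gas phase, and a barrier is counted from the separated molecules.

Barrier at home. The optimised structures give a barrier in electronic energy above the separated molecules at B3LYP-D3(BJ)/def2-SVP in the gas phase that comes to 4.4 kcal/mol. I commit to that as my reference.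

Now the other levels, name by name. The single point next in line yields a barrier in electronic energy above the separated molecules at B3LYP/def2-SVP//B3LYP-D3(BJ)/def2-SVP in the gas phase that comes to 17.3 kcal/mol. Then I find a barrier in electronic energy above the separated molecules at B3LYP-D3(BJ)/def2-TZVP//B3LYP-D3(BJ)/def2-SVP in the gas phase that comes to 9.0 kcal/mol. Next comes a barrier in electronic energy above the separated molecules at M06-2X/6-31G(d)//B3LYP-D3(BJ)/def2-SVP in the gas phase that comes to 8.2 kcal/mol. After that I get a barrier in electronic energy above the separated molecules at ωB97X-D/def2-SVP//B3LYP-D3(BJ)/def2-SVP in the gas phase that comes to 9.3 kcal/mol. The closing entry is a barrier in electronic energy above the separated molecules at ωB97X-D/6-311+G(d,p)//B3LYP-D3(BJ)/def2-SVP in the gas phase that comes to 11.6 kcal/mol.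

Now the shifts, same order. Going from B3LYP-D3(BJ)/def2-SVP to B3LYP/def2-SVP//B3LYP-D3(BJ)/def2-SVP, in electronic energy in the gas phase, raises the barrier, counted from the separated molecules, by 12.9 kcal/mol. Going from B3LYP-D3(BJ)/def2-SVP to B3LYP-D3(BJ)/def2-TZVP//B3LYP-D3(BJ)/def2-SVP, in electronic energy in the gas phase, raises the barrier, counted from the separated molecules, by 4.5 kcal/mol. Going from B3LYP-D3(BJ)/def2-SVP to M06-2X/6-31G(d)//B3LYP-D3(BJ)/def2-SVP, in electronic energy in the gas phase, raises the barrier, counted from the separated molecules, by 3.8 kcal/mol. Going from B3LYP-D3(BJ)/def2-SVP to ωB97X-D/def2-SVP//B3LYP-D3(BJ)/def2-SVP, in electronic energy in the gas phase, raises the barrier, counted from the separated molecules, by 4.9 kcal/mol. Going from B3LYP-D3(BJ)/def2-SVP to ωB97X-D/6-311+G(d,p)//B3LYP-D3(BJ)/def2-SVP, in electronic energy in the gas phase, raises the barrier, counted from the separated molecules, by 7.1 kcal/mol.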